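Which bonds change when this open-chain molecule becomes a ring, and what barrier does the step have?

Begin with the groups on the reacting atoms, in the reaction as drawn: `CO[C:3](=[O:5])[N-:6][N+:9]#[C:4]c1ccccc1F>>CO[c:3]1[o:5][c:4](-c2ccccc2F)[n:9][n:6]1`. C4 carries a fluorophenyl ring whose fluorine stands on the carbon next to the point of attachment, and C3 carries a methoxy group.

As drawn, from left to right, this step is a ring closure of an N-acyl nitrile imine to a 1,3,4-oxadiazole.

The ring closes through the carbonyl oxygen of the alkoxycarbonyl group on nitrogen, not through that group's alkoxy oxygen.

In the reactant, C3 is a carbonyl carbon, double-bonded to O5 and single-bonded to N6. N6 bears a formal negative charge and is joined to N9, which bears a formal positive charge and a triple bond to C4. The one bond that forms is C4-O5. C3-O5 drops to a single bond, N6-C3 rises to a double bond, and C4-N9, triple in the reactant, is a double bond in the product. Both formal charges are gone from N6 and N9 in the product, a neutral molecule. Its ring has five members: two carbons, two nitrogens and one oxygen. O5 is that oxygen, bonded to both C3 and C4.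

The structures are the gas-phase ones throughout, and a solvent model is laid on them in single-point calculations; barriers are heights above the reactant at its lowest located minimum; barriers are told in electronic energy, at B3LYP-D3(BJ)/def2-SVP.

This step's barrier is 11.7 kcal/mol in the gas phase and 12.7 kcal/mol in a conductor-like polarizable continuum model of toluene; that makes a shift of +1.0 kcal/mol.

Among the steps counted for the class, 134 in all, the shift of the barrier has +0.8 kcal/mol as its median and +0.3 kcal/mol to +1.0 kcal/mol as the span of eight in ten; this step belongs to those counted and lies at the upper edge of that span.

Where a further step of this class comes in, its barrier in the gas phase plus 0.8 kcal/mol stands for the one in the conductor-like model of toluene, the margin being 0.5 kcal/mol, the farthest that the span runs from its median; the margin takes up the spread of the shift: how near a continuum model comes to a real solvent is another matter; with 0.5 kcal/mol of margin on 0.8 kcal/mol, eight cases of ten share the sign of the shift, while its size runs from +0.3 kcal/mol to +1.0 kcal/mol.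

This step's barrier by the rule is 11.7 kcal/mol plus 0.8 kcal/mol, which is 12.5 kcal/mol, beside 12.7 kcal/mol computed in the conductor-like model of toluene, and that leaves 0.2 kcal/mol, inside the margin; the barrier in the gas phase, left as it is, lies 1.0 kcal/mol from the value computed in the conductor-like model of toluene.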